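`c1cc([C:2](c2ccoc2)=[CH:4][CH2:7][N:5]=[N+:9]=[N-:1])co1>>c1cc([C:2](c2ccoc2)([N:1]=[N+:9]=[N-:5])[CH:4]=[CH2:7])co1`

`N#C[C:2](C#N)=[CH:4][CH2:7][N:5]=[N+:9]=[N-:1]>>N#C[C:2](C#N)([CH:4]=[CH2:7])[N:1]=[N+:9]=[N-:5]`

Each of the two reactions drawn here, read from left to right, is a [3,3]-sigmatropic shift of an allylic azide (Winstein rearrangement).

What stays the same in both is the reacting frame. Each reactant has a three-carbon chain, C2, C4 and C7, with a double bond between C2 and C4. C4 carries one hydrogen, and C7 is a methylene carrying the azide group through N5. In that azide, N9 is the central nitrogen and N1 the terminal one.

The bond changes are the same for the 3-furyl member and the cyano member: N1-C2 forms and N5-C7 breaks. In the chain, C4-C2 drops to a single bond and C7-C4 rises to a double bond. The three azide nitrogens are drawn with the same bond pattern on either side, but their ends trade roles: N1 becomes the carbon-bound nitrogen and N5 the terminal one.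

The one change is the pair of groups on C2. The 3-furyl member has two 3-furyl groups there, and the cyano member has two cyano groups. Each 3-furyl group is a five-membered ring of four carbons and one oxygen, attached through a ring carbon one atom away from the oxygen. C2 is itself a reacting atom, the one that gains the bond to N1, so the varied groups sit directly on it.

In each product, C2 bears its original two groups, the azide through N1 and a vinyl group made of C4 and C7, with C7 as the terminal methylene.

All barriers here are electronic energies from one level, B3LYP-D3(BJ)/def2-SVP; either member's barrier starts from the reactant at its lowest located minimum; no structure is optimised anew in the solvent model: the geometries are the gas-phase ones; which barrier is the lower is said only for gaps over 1.0 kcal/mol.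

In the gas phase the calculation gives 27.1 kcal/mol for the 3-furyl member and 32.3 kcal/mol for the cyano member, a gap of 5.2 kcal/mol with the 3-furyl member as the lower.

The 3-furyl member's barrier stands at 26.0 kcal/mol and the cyano member's at 32.9 kcal/mol in a conductor-like polarizable continuum model of toluene; between the two lies a gap of 6.9 kcal/mol, the 3-furyl member being the lower.

The 3-furyl member's barrier moves by -1.1 kcal/mol from the gas phase to the conductor-like model of toluene, the cyano member's by +0.6 kcal/mol; taken as the cyano member's barrier less the 3-furyl member's, the gap is +5.2 kcal/mol in the gas phase and +6.9 kcal/mol in the conductor-like model of toluene, a move of 1.7 kcal/mol.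

Among 106 counted pairs that 82 reactions of the class form, a gap moves by 0.7 kcal/mol in the median where a barrier moves by 0.8 kcal/mol (sizes alone), and by 1.0 kcal/mol or less in eight pairs of ten; 92 of the pairs have a gap that is called in the gas phase: in the conductor-like model of toluene the order is kept in 91 of these, turned round in none and too close to call in 1; the count takes in this pair too.

Where a further pair of the class comes in, the gap in the conductor-like model of toluene is usually found within 1.0 kcal/mol of the gap in the gas phase; a single barrier moves further, though by less than twice as much: 0.8 kcal/mol in the median against 0.7 kcal/mol; none of these numbers says how accurate the continuum model is.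

Worked on this pair: a move of 1.7 kcal/mol, beyond the allowance of 1.0 kcal/mol; the order of the two holds, with the 3-furyl member the lower in the gas phase as in the conductor-like model of toluene.

How often such an estimate holds was counted on some computed cases of the class; for further cases it may hold less often.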